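The question: what happens in the step `O=[C:9]=[CH:8]Cl.c1ccc(CC[CH:1]=[O:3])cc1>>O=[C:9]1[C@H:8](Cl)[C@H:1](CCc2ccccc2)[O:3]1`, and how high is its barrier from one calculation setting to the next?

In the ketene, C8 carries a chlorine atom and a hydrogen atom and is doubly bonded to C9; C9 carries its own doubly bonded oxygen, so this carbon stands between two double bonds and has no further substituent. In the aldehyde, C1 carries a hydrogen atom and a two-carbon chain that ends in a phenyl ring, and it is doubly bonded to O3. The phenyl ring stands two methylene groups from C1, and its atoms carry no labels and are drawn alike on both sides.

Every atom of both partners is found in the product, so the step is an addition. The product as drawn has a four-membered ring of three carbons and one oxygen. The oxygen of the ketene stays outside that ring as the carbonyl oxygen on C9, so the ring is a lactone. The chlorine stays on C8 and the chain stays on C1, and each of these two carbons is a stereocentre in the drawing. Two new bonds join the partners: C8-C1 forms and C9-O3 forms. C8-C9 drops to a single bond and C1-O3 drops to a single bond, while the oxygen on C9 keeps its double bond.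

No structure was relaxed in a solvent: each number there rests on single points at the gas-phase geometries and is set against the gas phase; energies are electronic, at B3LYP-D3(BJ)/def2-SVP, the barrier counted from the complex of the two partners; 0.5 kcal/mol or less counts as about the same. For this step the calculation gives a barrier of 22.0 kcal/mol in the gas phase. In acetonitrile the conductor-like model lowers the barrier by 1.9 kcal/mol and SMD lowers it by 2.2 kcal/mol. In toluene the conductor-like model lowers the barrier by 1.0 kcal/mol and SMD lowers it by 1.1 kcal/mol. Acetonitrile leaves the barrier 0.9 kcal/mol below where toluene leaves it, both in the conductor-like model. Charges are IAO charges.

The labelled atoms are C9, the ketene carbon that bears the oxygen, C8, the ketene carbon that bears the chlorine, C1, the aldehyde carbon, and O3, the aldehyde oxygen; at them C8-C1 and C9-O3 form, C8-C9 drops to a single bond and C1-O3 drops to a single bond. The labelled atoms bear about as much charge, whatever its sign, at the transition state as at the reactant end of the path. Take 100 steps computed alike whose labelled atoms bear about as much charge, signs aside, at the transition state: acetonitrile in the conductor-like model lowers the barrier in 47 of them, leaves it about the same in 35 and raises it in 18; this step is among the 47 with the lower barrier; in SMD acetonitrile lowers this step's barrier.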